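Let us begin with what the drawing gives us: `CCC[C:6]([C-:4](C(F)(F)F)[N+:1](C)=[CH2:7])=[O:9]>>CCC[C:6]1=[C:4](C(F)(F)F)[N:1](C)[CH2:7][O:9]1`. On the left, C4 carries a formal negative charge and N1 a formal positive charge, and these two atoms are bonded to each other. C4 also bears the trifluoromethyl group and is bonded to C6, the carbonyl carbon, which carries a propyl chain and the oxygen O9. N1 bears a methyl group and is double-bonded to C7, a methylene end. So the two reacting ends, C7 and O9, sit on opposite arms of the same chain of atoms.

Now we look across the arrow. The product on the right holds a five-membered ring. The one new bond is C7-O9. In the same step, C4-C6 rises to a double bond, N1-C7 drops to a single bond, and C6-O9 drops to a single bond. The formal charges of the left side are gone on the right.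

As drawn, from left to right, this step is a ring closure of an acyl azomethine ylide to a 4-oxazoline.

How high is the saddle point between these two structures? From which point do we count it, and does the number depend on the level we choose? We need a convention before we can talk about any energy. Here the level is ωB97M-V/def2-TZVP//B3LYP-D3(BJ)/def2-SVP in the gas phase, energies are told in electronic energy and a barrier is measured from the reactant at its lowest located minimum, save where something else is named. For this step the calculation finds a 1.3 kcal/mol barrier at ωB97M-V/def2-TZVP//B3LYP-D3(BJ)/def2-SVP in the gas phase, in electronic energy, above the reactant at its lowest located minimum.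

Now the zero. The left side is one molecule, so the count starts from a minimum of that molecule. The end of the path offers a starting point of its own, and there we have a 1.3 kcal/mol barrier at ωB97M-V/def2-TZVP//B3LYP-D3(BJ)/def2-SVP in the gas phase, in electronic energy, above the minimum at the reactant end of the path.

Next we hold the geometries still and change the level. One set of structures, the saddle point and the minima on both sides as optimised at B3LYP-D3(BJ)/def2-SVP, gives a barrier in electronic energy above the reactant at its lowest located minimum in the gas phase of 3.5 kcal/mol at B3LYP-D3(BJ)/def2-SVP, 2.4 kcal/mol at B3LYP-D3(BJ)/def2-TZVP, 2.4 kcal/mol at ωB97X-D/def2-SVP and 1.3 kcal/mol at ωB97M-V/def2-TZVP. Let us pick out one of these changes and look at it alone. Going from B3LYP-D3(BJ)/def2-SVP to ωB97X-D/def2-SVP//B3LYP-D3(BJ)/def2-SVP, in electronic energy in the gas phase, lowers the barrier, counted from the reactant at its lowest located minimum, by 1.1 kcal/mol.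

Where does the step lead? The closure shows a reaction energy of -11.3 kcal/mol at B3LYP-D3(BJ)/def2-SVP in the gas phase, in electronic energy, between the minima at the two ends of the path. The step has a reaction energy of -18.3 kcal/mol at ωB97M-V/def2-TZVP//B3LYP-D3(BJ)/def2-SVP in the gas phase, in electronic energy, between the minima at the two ends of the path.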